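Student: What has to be made and broken to get from left to right in `[CH2:3]=[N+:1]=[N-:2].CC(C)(C)/[CH:5]=[CH:7]/[N+](=O)[O-]>>CC(C)(C)[C@@H:5]1[CH2:3][N:1]=[N:2][C@H:7]1[N+](=O)[O-]`?

Tutor: Two bonds have to be made, C3-C5 and N2-C7, while C3-N1 and C5-C7 each drops to a single bond. As drawn, from left to right, this step is a 1,3-dipolar cycloaddition of a diazo compound to an alkene. Take the two molecules in turn. The left one is diazomethane, a chain of three heavy atoms, C3, N1 and N2. C3 carries two hydrogens and is joined by a double bond to N1, which bears the formal plus charge. N1 is joined by a double bond to N2, which bears the formal minus charge and has no other neighbour. The right one is an alkene with its double bond between C5 and C7, each of them carrying one hydrogen. C5 bears a tert-butyl group and C7 a nitro group, and the two groups are drawn trans across the double bond. Now the pairing. The two ends of the chain, C3 and N2, are the atoms that take up new partners, and the two alkene carbons receive them: C3 bonds to C5, the carbon with the tert-butyl group, and N2 bonds to C7, the carbon with the nitro group. Between N1 and N2 the drawing has a double bond on both sides of the arrow. What is new in the product is a ring of five atoms, closed by C3-C5 and N2-C7, in which C3 is a methylene carbon and N1 and N2 carry no formal charge. C5 and C7 are now stereocentres, and each still bears its hydrogen and its group.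

Both barriers are electronic energies in the gas phase, counted from the separated molecules, on geometries from B3LYP-D3(BJ)/def2-SVP. This step's barrier is 11.6 kcal/mol at M06-2X/def2-TZVP and 11.0 kcal/mol at ωB97M-V/def2-TZVP: it moves by -0.6 kcal/mol. The class's own record, 633 steps computed alike: a median move of -1.5 kcal/mol, eight of ten from -2.0 kcal/mol to -0.9 kcal/mol: this step lies over the upper end of that span. Add the class's median to a barrier at M06-2X/def2-TZVP: in eight of ten or more of these steps the sum lay within 0.6 kcal/mol of the barrier at ωB97M-V/def2-TZVP; on a next step of the class allow for as much. Held against this step: the sum, 10.1 kcal/mol, lies 0.9 kcal/mol from the barrier at ωB97M-V/def2-TZVP, 11.0 kcal/mol: outside the allowance.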